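Groups around the reacting atoms in `c1(Cc2ccc(F)cc2)cc(c(O)[c:8]c1OC[CH:5]=[CH2:3])C(=O)c1ccc(cc1)Oc1ccccc1>>Fc1ccc(cc1)Cc1cc(C(c2ccc(Oc3ccccc3)cc2)=O)c(O)[c:8]2c1OC[CH:5][CH2:3]2`: C8 is a ring carbon drawn as the radical center, with no hydrogen on it. Its two ring neighbours carry the hydroxyl group and the ether oxygen of the allyl group. One atom beyond those neighbours stand the aryl ketone, on the side of the hydroxyl group, and the fluorobenzyl group, on the side of the ether oxygen. The allyl chain runs from that oxygen through a methylene to C5, the inner alkene carbon, and on to C3, the terminal methylene. So the radical carbon and the alkene belong to one molecule, tied together through the ether oxygen.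

Comparing the two sides: one bond forms, C3-C8, and it closes the new ring. C3-C5 becomes a single bond. In the product C5 carries the radical, with one hydrogen on it, and C8 has its full set of bonds.

In kind, the step is a closure of a six-membered ring by an aryl radical at an allyl group.

Two things are open from the drawing. How close are C3 and C8 at the saddle point? And how much has C3-C5 stretched there, compared with the double bond of the reactant?

The optimised transition state has C3-C8 of length 2.34 Å in the transition state and C3-C5 at 1.34 Å at the transition state. For scale, set beside these C3-C5 at 1.32 Å at the start of the path, C3-C5 at 1.48 Å at the product end of the path and C3-C8 at 1.51 Å at the path's end.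

Now the energy questions: how large is the barrier, and where does the step finish?

Behind the coordinates and energies stands OrbMol v2, a neural network potential. For the energies, gas-phase free energy (low modes treated after Grimme, 298 K, 1 atm) is meant, measured from the minimum on the reactant side. The climb comes out as a barrier of 5.2 kcal/mol. The step finishes with a reaction energy of -39.8 kcal/mol from the first minimum to the last. The path started from one starting conformer. The potential imitates ωB97M-V/def2-TZVPD.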